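`C[SiH:3](C)[CH2:8]/[CH:2]=[CH:5]/C(F)(F)F`

I start with what both reactions share. A silicon atom, Si3, carries two methyl groups and one hydrogen, and it sits on the methylene carbon C8. C8 is joined to C2, and C2 is double-bonded to C5. Here is the first reaction, drawn with its labels: `C[SiH:3](C)[CH2:8]/[CH:2]=[CH:5]/C(F)(F)F>>C[SiH:3](C)[C@H:5](C(F)(F)F)[CH:2]=[CH2:8]`. Here is the second: `CC(C)C/[CH:5]=[CH:2]/[CH2:8][SiH:3](C)C>>CC(C)C[C@H:5]([CH:2]=[CH2:8])[SiH:3](C)C`. I read the same change in both. Si3-C5 forms. Si3-C8 breaks. C8-C2 rises to a double bond. C2-C5 drops to a single bond. Silicon ends up at the other end of the chain, and the double bond now sits at the end it left.

Now the one difference. C5 bears a trifluoromethyl group in one member and an isobutyl group in the other. That group stands directly on C5, an atom that gains a bond to silicon. The silicon group and the rest of the chain stay as they were.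

I have four questions. How high is the barrier in each member? How do the two bonds to silicon compare at the transition state? Where does each step end? What charge sits on the carbons at the two ends of the chain?

I begin with the barrier, and I fix the ground rules for energies: unless something else is named, an energy here is an electronic energy at ωB97M-V/def2-TZVP on geometries from B3LYP-D3(BJ)/def2-SVP in the gas phase, and a barrier is counted from the reactant at its lowest located minimum. I put the two members side by side. From the isobutyl member to the trifluoromethyl member the barrier in electronic energy above the reactant at its lowest located minimum at ωB97M-V/def2-TZVP//B3LYP-D3(BJ)/def2-SVP in the gas phase goes down by 1.4 kcal/mol, from 48.9 kcal/mol to 47.5 kcal/mol.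

Now I go inside the two transition states. One convention comes along: bond orders are Wiberg bond orders in the IAO basis and charges are IAO charges, at B3LYP-D3(BJ)/def2-SVP. The varied group sits on C5. The bond to ask about next is Si3-C5, the new one, and I set it against Si3-C8. On that pair of bonds, Si3-C8 is further along than Si3-C5 at the transition state of the trifluoromethyl member. I check the same pair in the other reaction: at the transition state of the isobutyl member, Si3-C5 is less advanced than Si3-C8. Where does each saddle point stand along the path? The transition state is central in both members. What about overall bond progress, the charge on silicon and the evenness of the change? The two members are about the same in the mean share of their change in bond order that the two forming and breaking bonds have made, the charge on Si3 and the synchronicity, all at the transition state.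

I move on to the end of the step. The reaction energy in electronic energy between the separate, relaxed molecules of the two sides at ωB97M-V/def2-TZVP//B3LYP-D3(BJ)/def2-SVP in the gas phase for the isobutyl member, 2.6 kcal/mol, is higher than that for the trifluoromethyl member, 0.7 kcal/mol.

Now the carbons. The varied group stands on C5, and I read that atom next. The charge on C5 at the transition state of the trifluoromethyl member, -0.37 e, is more negative than that at the transition state of the isobutyl member, -0.27 e. The other end of the chain is C8, the carbon that parts from silicon. The charge on C8 at the transition state of the trifluoromethyl member, -0.43 e, is more positive than that at the transition state of the isobutyl member, -0.48 e.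

Does the charge on C8 go along with the barrier in this pair?

In this pair the lower barrier in electronic energy above the reactant at its lowest located minimum at ωB97M-V/def2-TZVP//B3LYP-D3(BJ)/def2-SVP in the gas phase goes with the less negative charge on C8 at the transition state.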